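Before any number, look at the molecules as the forecaster did. You have the same view now: the structures, the bonds that change and the method, with every computed number hidden. Here is the step: `Cl[C:2]1=[CH:4]C[CH:5]=[CH:6]1.C/[N:7]=[CH:8]/c1cccnc1>>C[N:7]1[C@@H:4]2C[C@@H:5]([CH:6]=[C:2]2Cl)[C@H:8]1c1cccnc1`. The step drawn here, read from left to right, is a hetero-Diels-Alder reaction of a diene with a heterodienophile. Partner A is `Cl[C:2]1=[CH:4]C[CH:5]=[CH:6]1`, which bears C2, C4, C5 and C6, and partner B is `C/[N:7]=[CH:8]/c1cccnc1`, which bears N7 and C8.

Read the drawing with me. Partner A is a five-membered ring, and C4 and C5 are joined through its methylene carbon. Chlorine stands on C2, the methyl group on N7 and the pyridine ring on C8. C5-C8 and C4-N7 are the two bonds that form, so C4 goes to nitrogen and C5 goes to carbon. C8-N7 drops to a single bond, C5-C6 and C2-C4 drop to single bonds, and C6-C2 rises to a double bond.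

What can you say from this alone? Follow the forecaster, who had only this to go on. First the barrier. The forecaster reasoned that a neutral imine with no acid present would be a sluggish partner. It reasoned that the ring of partner A would hold C4 and C5 ready for reaction. A further penalty should come from bringing two molecules together. The forecaster inferred its figure for the barrier from that balance.

What about the lengths? The forecaster argued that the two new bonds would be unequal. It reasoned that C8 with its pyridine ring would be the electrophilic end and, probably mistakenly, that C5 would be the more nucleophilic end of the diene; with chlorine on C2, that end is more likely C4. It expected C5-C8 to be the shorter bond and C4-N7 to be the longer one. The forecaster pictured the transition state in the middle of the path.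

Now to the calculation. How high is the climb? Here the level is B3LYP-D3(BJ)/def2-TZVP//B3LYP-D3(BJ)/def2-SVP in the gas phase, energies are told in free energy (harmonic, 1 atm) and a barrier is measured from the separated molecules, save where something else is named. Take the electronic cost of the saddle point apart, beginning with the two partners. The electronic distortion energy of partner B at B3LYP-D3(BJ)/def2-SVP in the gas phase, 13.2 kcal/mol, is smaller than that of partner A, 23.4 kcal/mol. Then the third term enters: the 23.4 kcal/mol of electronic energy to distort partner A, the 13.2 kcal/mol of electronic energy to distort partner B and the electronic interaction energy of -16.6 kcal/mol between them add up to the barrier of 20.0 kcal/mol in electronic energy above the separated molecules at B3LYP-D3(BJ)/def2-SVP in the gas phase.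

Does a surrounding medium shift that electronic figure? The barrier, counted from the separated molecules, rises by 1.6 kcal/mol on the way from the gas phase into the SMD (solvation model based on density) continuum model of toluene, at B3LYP-D3(BJ)/def2-SVP, in electronic energy. Next, the barrier, counted from the separated molecules, rises by 1.4 kcal/mol on the way from the gas phase into the SMD (solvation model based on density) continuum model of acetonitrile, at B3LYP-D3(BJ)/def2-SVP, in electronic energy.

Now pass to free energy and compare the methods. One set of structures, the saddle point and the minima on both sides as optimised at B3LYP-D3(BJ)/def2-SVP, gives a barrier in free energy (harmonic, 1 atm) above the separated molecules in the gas phase of 35.5 kcal/mol at B3LYP-D3(BJ)/def2-SVP, 48.8 kcal/mol at B3LYP/6-31G(d), 36.0 kcal/mol at B3LYP-D3(BJ)/6-31G(d), 43.7 kcal/mol at ωB97X-D/def2-TZVP and 40.4 kcal/mol at B3LYP-D3(BJ)/def2-TZVP. The blind forecast of 28.0 kcal/mol for the barrier in free energy (harmonic, 1 atm) above the separated molecules at B3LYP-D3(BJ)/def2-TZVP//B3LYP-D3(BJ)/def2-SVP in the gas phase turned out 12.4 kcal/mol too low. And where does the step end? The full step carries a 12.6 kcal/mol reaction energy between the separate, relaxed molecules of the two sides, in free energy (harmonic, 1 atm) at B3LYP-D3(BJ)/def2-TZVP//B3LYP-D3(BJ)/def2-SVP in the gas phase.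

Leave the energies and go to the structure. The path runs in one stage. At the saddle point the reacting atoms form a ring of six atoms, and the path is endo. Start with the new carbon-carbon bond. The path finishes with C5-C8 measuring 1.58 Å at the product end of the path, and the saddle point has C5-C8 measuring 2.29 Å at the transition state. The forecast of 2.15 Å for C5-C8 turned out 0.14 Å too short, which counts as a hit.

On the nitrogen side you meet C4-N7 measuring 1.49 Å at the product end of the path and C4-N7 measuring 1.94 Å at the transition state. The forecast of 2.35 Å for C4-N7 turned out 0.41 Å too long.

Next come the electrons. Charges are IAO charges and bond orders are Wiberg bond orders in the IAO basis, at B3LYP-D3(BJ)/def2-SVP. How far have the bonds come? The bond order of C5-C8 at the transition state, 0.35, is smaller than that of C4-N7, 0.50. Among the bonds drawn double in the reactants, the saddle point shows a bond order of 1.39 for C8-N7 at the transition state, a bond order of 1.30 for C2-C4 and a bond order of 1.39 for C5-C6. The bond that becomes double shows a bond order of 1.44 for C6-C2. And the charge between the partners? Partner A has given up 0.11 e of charge at the transition state, and partner B has taken up 0.11 e of charge at the transition state.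

Put the bond orders on a scale from reactant to product. C5-C8 has covered 38% of the way to its product bond order at the transition state, and C4-N7 has covered 52% of the way to its product bond order. Taking the pair, on average the two forming bonds stand at 45% of their change in bond order. So what kind of transition state is this? The blind forecast that the transition state would be central holds: this is a central transition state. For steps of this kind the more reliable ωB97M-V/def2-TZVP puts the reaction energy about 8 kcal/mol lower than B3LYP-D3(BJ)/def2-TZVP does, which would make it about +5 kcal/mol in free energy for this step.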